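Take a moment with the one structure that both paths start from, `C[C@H:7]1[CH:6]=[C:9](C(F)F)[CH2:4][N:1]=[N:8]1`. You have a six-membered ring of C7, C6, C9, C4, N1 and N8. It holds a nitrogen-nitrogen double bond, N1-N8, and a carbon-carbon double bond, C6-C9. A methyl group stands on C7, a difluoromethyl group on C9, and C4 is a plain methylene.

What has to happen to this ring? Two bonds break, C7-N8 and C4-N1, and the two nitrogen atoms leave as a molecule of their own. N1-N8 rises to a triple bond. In the remaining carbon chain, C7-C6 rises to a double bond, C9-C4 rises to a double bond, and C6-C9 drops to a single bond. This list of changes is the same on both paths, bond for bond.

Where, then, is the fork? Look at C7-C6, which comes out with Z geometry on one path and E geometry on the other. You can write the Z-alkene path as `C[C@H:7]1[CH:6]=[C:9](C(F)F)[CH2:4][N:1]=[N:8]1>>C/[CH:7]=[CH:6]\[C:9](C(F)F)=[CH2:4].[N:1]#[N:8]` and the E-alkene path as `C[C@H:7]1[CH:6]=[C:9](C(F)F)[CH2:4][N:1]=[N:8]1>>C/[CH:7]=[CH:6]/[C:9](C(F)F)=[CH2:4].[N:1]#[N:8]`. The two carbon products are `C=C(/C=C\C)C(F)F` and `C=C(/C=C/C)C(F)F`, and each comes with `N#N`.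

That leaves three questions open. How far have the breaking bonds stretched at each transition state? How high is each barrier? And what sets the two transition states apart?

We will need one term of art along the way: by bond order is meant the Wiberg bond order in the IAO basis, at B3LYP-D3(BJ)/def2-SVP. Now take the Z-alkene path up to its transition state. The optimised structure has C7-N8 at 1.87 Å and C4-N1 at 1.85 Å at the Z-alkene transition state. Do these two bonds keep pace with each other? C7-N8 and C4-N1 are about equally far along at the Z-alkene transition state. And how far has the pair come? On average the two breaking bonds stand at 42% of their change in bond order at the Z-alkene transition state.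

Now go back to the same ring and take the E-alkene path. Its transition state has C7-N8 at 1.90 Å and C4-N1 at 1.77 Å at the E-alkene transition state. How far has this pair come? On average the two breaking bonds stand at 38% of their change in bond order.

You have both saddle points in front of you, and the next question is their height. For that you need a convention: unless something else is named, an energy here is an electronic energy at ωB97M-V/def2-TZVP on geometries from B3LYP-D3(BJ)/def2-SVP in the gas phase, and a barrier is counted from the reactant at its lowest located minimum. For our two paths, going from the Z-alkene path to the E-alkene path lowers the barrier in electronic energy above the reactant at its lowest located minimum at ωB97M-V/def2-TZVP//B3LYP-D3(BJ)/def2-SVP in the gas phase by 5.3 kcal/mol, from 17.6 kcal/mol to 12.3 kcal/mol. On these numbers, the E-alkene path is favoured over the Z-alkene path, of the paths computed. You can lay a second pair of numbers beside these: the barrier in electronic energy above the reactant at its lowest located minimum at B3LYP-D3(BJ)/def2-SVP in the gas phase on the Z-alkene path, 13.6 kcal/mol, is higher than that on the E-alkene path, 9.1 kcal/mol. And what about the far end of each reaction, once the molecules have parted? The reaction energy in electronic energy between the separate, relaxed molecules of the two sides at ωB97M-V/def2-TZVP//B3LYP-D3(BJ)/def2-SVP in the gas phase on the Z-alkene path, -31.6 kcal/mol, is higher than that on the E-alkene path, -35.3 kcal/mol.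

Let us return to the two transition states and go through them one question at a time. Have the two paths broken their bonds to different degrees? The mean share of their change in bond order that the two breaking bonds have made at the Z-alkene transition state, 42%, and that at the E-alkene transition state, 38%, are about the same. How evenly do the two breaking bonds go on each path? The synchronicity at the Z-alkene transition state, 0.98, is larger than that at the E-alkene transition state, 0.89. Where does each transition state lie on its way from ring to products? The Z-alkene transition state is central, and the E-alkene transition state is early. Then compare one distance across the pair: C4-N1 at the E-alkene transition state, 1.77 Å, is shorter than that bond at the Z-alkene transition state, 1.85 Å.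

Does the C4-N1 distance at the transition state go along with the barrier here?

In this pair the lower barrier in electronic energy above the reactant at its lowest located minimum at ωB97M-V/def2-TZVP//B3LYP-D3(BJ)/def2-SVP in the gas phase goes with the shorter C4-N1 distance at the transition state.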